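`C[c:1]1oc(=O)[cH:9][cH:3][cH:7]1.OC[C:5]#[CH:2]>>C[C@@:1]12OC(=O)[C@@H:9]([CH:3]=[CH:7]1)[CH:2]=[C:5]2CO`

`O=c1o[c:1](C(F)(F)F)[cH:7][cH:3][cH:9]1.OC[C:5]#[CH:2]>>O=C1O[C@@:1]2(C(F)(F)F)[CH:7]=[CH:3][C@@H:9]1[CH:2]=[C:5]2CO`

The two reactions drawn here belong to one class: read from left to right, each is a Diels-Alder reaction of a 2-pyrone with an alkyne.

One change separates the two structures: the methyl member carries a methyl group on C1, and the trifluoromethyl member carries a trifluoromethyl group there. Everything else in the drawings is common to both, except that the products' ring frameworks are drawn as mirror images; the hand is arbitrary, as each reaction gives both enantiomers. The pyrone is a six-membered ring with one ring oxygen and one carbonyl group next to that oxygen. Going round the ring from the substituted carbon: C1, C7, C3, C9, then the carbonyl carbon, then the ring oxygen back to C1. The partner in both reactions is a terminal alkyne: C2 carries a hydrogen, C5 carries a hydroxymethyl group, and C2-C5 is the triple bond. Two bonds form, C9-C2 and C1-C5, and none breaks as drawn. Around them the drawn bonds shift: C9-C3 and C7-C1 each drop to a single bond, C3-C7 rises to a double bond, and C2-C5 is a double bond in the product. The varied group stands directly on C1, an atom of a new bond, while C9, the other pyrone end, carries a hydrogen. In each product C1 and C9 are bridgehead carbons joined by three two-atom bridges: C7 with C3, C5 with C2, and the ring oxygen with the carbonyl carbon. The varied group stays on bridgehead C1, next to C5 and its hydroxymethyl group.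

Both members' barriers are counted from the separated molecules; one set of geometries, from B3LYP-D3(BJ)/def2-SVP, serves both levels; two barriers that lie 1.0 kcal/mol or less apart count as too close to call; every barrier below is an electronic energy in the gas phase. At B3LYP/def2-SVP the calculation gives 27.9 kcal/mol for the methyl member and 26.5 kcal/mol for the trifluoromethyl member, a gap of 1.4 kcal/mol with the trifluoromethyl member as the lower. The barriers at B3LYP-D3(BJ)/def2-SVP are 17.9 kcal/mol for the methyl member and 17.2 kcal/mol for the trifluoromethyl member; with 0.7 kcal/mol between the two, the barriers are too close to call. From B3LYP/def2-SVP to B3LYP-D3(BJ)/def2-SVP the methyl member's barrier moves by -10.0 kcal/mol and the trifluoromethyl member's by -9.3 kcal/mol; the trifluoromethyl member's barrier less the methyl member's makes a gap of -1.4 kcal/mol before the change and of -0.7 kcal/mol after, a move of 0.7 kcal/mol. Among 533 counted pairs that 315 reactions of the class form, a barrier's move has a median size of 9.3 kcal/mol, a gap's move one of 0.9 kcal/mol, and eight of ten gaps move by no more than 2.0 kcal/mol; where the gap is called at B3LYP/def2-SVP, in 329 pairs, the order holds at B3LYP-D3(BJ)/def2-SVP in 238, turns in 6 and is too close to call in 85; this pair is among those counted. As for a further pair of this class, the estimate of the gap at B3LYP-D3(BJ)/def2-SVP is the gap at B3LYP/def2-SVP, to within 2.0 kcal/mol in eight cases of ten; a barrier by itself moves by 9.3 kcal/mol in the median, at least twice as far as a gap (0.9 kcal/mol); what is counted is how the change of level carries through a pair, not the error of either level. Worked on this pair: a move of 0.7 kcal/mol, within the 2.0 kcal/mol that eight of ten keep; the trifluoromethyl member has the lower barrier at B3LYP/def2-SVP; at B3LYP-D3(BJ)/def2-SVP the two are too close to call.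

How often such an estimate holds was counted on some computed cases of the class; for further cases it may hold less often.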